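`[O:9]=[C:8]1[CH:4]=[C-:6][NH+:2]=[CH:3]1`

I begin with the bonds. C8-C4 breaks. That is the one bond drawn as cut, and it opens the ring. Around it the others adjust. C6-C4 rises to a triple bond. C3-C8 rises to a double bond. N2-C3 drops to a single bond.

Now the structures. The reactant is `[O:9]=[C:8]1[CH:4]=[C-:6][NH+:2]=[CH:3]1`, a five-membered ring with a carbonyl group at C8, a formal negative charge on C6 and a formal positive charge on N2. The product is `[O:9]=[C:8]=[CH:3][NH:2][C:6]#[CH:4]`, an open chain. N2 keeps its hydrogen and stays joined to both C6 and C3. On one side it carries the alkyne end, C6 and C4. On the other side it carries C3, C8 and O9 in a row. The formal charges are gone in the drawing.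

So I have one cut and a reshuffling of the neighbours. What I want next is the height of the saddle point. How high is it at the level where the geometries were optimised? What do the other levels give as single points on those same geometries?

I fix the convention: unless something else is named, an energy here is an electronic energy at B3LYP-D3(BJ)/def2-SVP in the gas phase, and a barrier is counted from the minimum at the reactant end of the path.

The barriers, then. For the ring opening, with the saddle point and the minima on both sides kept as optimised at B3LYP-D3(BJ)/def2-SVP, the barrier in electronic energy above the minimum at the reactant end of the path in the gas phase comes to 19.1 kcal/mol at B3LYP-D3(BJ)/def2-SVP, 19.1 kcal/mol at B3LYP/def2-SVP and 20.5 kcal/mol at M06-2X/def2-TZVP.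

Next I ask where the path ends. With the geometry's own level the step has a reaction energy of -9.9 kcal/mol in electronic energy between the minima at the two ends of the path at B3LYP-D3(BJ)/def2-SVP in the gas phase. Leaving the dispersion term out, I get a reaction energy of -11.1 kcal/mol in electronic energy between the minima at the two ends of the path at B3LYP/def2-SVP//B3LYP-D3(BJ)/def2-SVP in the gas phase. The third level returns a reaction energy of -14.8 kcal/mol in electronic energy between the minima at the two ends of the path at M06-2X/def2-TZVP//B3LYP-D3(BJ)/def2-SVP in the gas phase.

Now the shifts of the barrier, in the same order. What does the dispersion term do here? The answer: at B3LYP-D3(BJ)/def2-SVP, in electronic energy, the D3(BJ) dispersion term moves the barrier, counted from the minimum at the reactant end of the path, by 0.0 kcal/mol, which counts as about the same. And the third level? Here, in electronic energy in the gas phase, the change from B3LYP-D3(BJ)/def2-SVP to M06-2X/def2-TZVP//B3LYP-D3(BJ)/def2-SVP raises the barrier, counted from the minimum at the reactant end of the path, by 1.5 kcal/mol.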